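`C[C:5]1=[CH:2][CH:9](C)[N:7]=[N:1]1`

The atoms in which the bonds change form a ring of five: C5, C2, C9, N7 and N1. In the reactant `C[C:5]1=[CH:2][CH:9](C)[N:7]=[N:1]1` this is the ring of the molecule itself, a five-membered heterocycle in which C5 is doubly bonded to C2, C2 is singly bonded to C9, C9 is singly bonded to N7, N7 is doubly bonded to N1, and N1 closes the ring with a single bond to C5. C5 and C9 each carry a methyl group. The product `C[C:5](=[N+:1]=[N-:7])/[CH:2]=[CH:9]/C` is an open chain: N7 is now a terminal atom with a formal negative charge, N1 carries a formal positive charge, and the carbon chain holds a double bond between C2 and C9.

Read from the drawn structures, the bookkeeping is short. C9-N7 breaks, and it is the only bond that does. C9-C2 rises to a double bond, C5-C2 drops to a single bond, and C5-N1 rises to a double bond. No bond forms. The whole reaction is `C[C:5]1=[CH:2][CH:9](C)[N:7]=[N:1]1>>C[C:5](=[N+:1]=[N-:7])/[CH:2]=[CH:9]/C`.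

Three questions are open. How does the ring-opening bond stand at successive points of the path? Where on that path does the transition state lie? How high is the barrier?

Two conventions come ahead of the numbers. For the description of the bonds, the charges are IAO charges and the bond orders are of Wiberg's kind, in the IAO basis. For the energies, the level is B3LYP-D3(BJ)/def2-SVP in the gas phase and the energies are given in electronic energy, unless something else is named; a barrier is counted from the minimum at the reactant end of the path.

As for the general form of the profile, the path runs in one stage. The bond to watch throughout is the one between the methyl-bearing ring carbon C9 and its nitrogen neighbour N7. A point in the opening part of the stretch gives a view of the ring while this contact is still a bond in the drawn sense: 23% into the stretch of the path in which the bonds change, the electronic energy at B3LYP-D3(BJ)/def2-SVP in the gas phase stands at 21.2 kcal/mol above the minimum at the reactant end of the path; C9-N7 is 1.80 Å long (bond order 0.81).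

The next matter is the position of the saddle point. In the calculation, the transition state lies at 61% of the stretch of the path in which the bonds change, and judged by how far the bond changes have come, the transition state is late. The progress of the breaking bond itself can be set beside this: C9-N7 is half changed at 52% of the stretch of the path in which the bonds change.

The height of the saddle point is then the quantity of interest. The path's own level yields a barrier of 32.9 kcal/mol in electronic energy above the minimum at the reactant end of the path at B3LYP-D3(BJ)/def2-SVP in the gas phase. A single-point energy on the same geometries gives a barrier of 41.4 kcal/mol in electronic energy above the minimum at the reactant end of the path at ωB97M-V/def2-TZVP//B3LYP-D3(BJ)/def2-SVP in the gas phase. The two values are stated side by side; nothing computed for this case says which of them is the better estimate.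

What remains is the product side of the path, where the question is how much of the contact between C9 and N7 is left in the opened chain and where the energy stands. Close to the end of the stretch, 98% into the stretch of the path in which the bonds change, the electronic energy at B3LYP-D3(BJ)/def2-SVP in the gas phase stands at 24.6 kcal/mol above the minimum at the reactant end of the path; C9-N7 is 2.64 Å long (bond order 0.13).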